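The methoxycarbonyl member: `COC(=O)[N-:8]/[N+:1](C)=[N:2]/C.O=[N+]([O-])[CH:7]=[CH2:4]>>COC(=O)[N:8]1[N:1](C)[N:2](C)[CH2:4][C@@H:7]1[N+](=O)[O-]`

The methyl member: `C/[N:2]=[N+:1](\C)[N-:8]C.O=[N+]([O-])[CH:7]=[CH2:4]>>C[N:2]1[N:1](C)[N:8](C)[C@@H:7]([N+](=O)[O-])[CH2:4]1`

The two reactions shown share their class: either one, taken from left to right as drawn, is a 1,3-dipolar cycloaddition of an azimine to an alkene.

Both reactions use the same alkene: a nitro group on C7, a methylene end at C4, and the double bond C4-C7 between them. Both also use an azimine, a chain of three nitrogens, N8, N1 and N2. In that chain N1 carries a methyl group and a positive charge, N2 carries a methyl group and a double bond to N1, and N8 carries a negative charge. So the left-hand side of each reaction is two separate molecules. The right-hand side of each is one molecule, a five-membered ring made of N8, N1, N2, C4 and C7. That ring has two new bonds, N2-C4 and N8-C7. N2-N1 drops to a single bond, C4-C7 drops to a single bond, and the charges on N1 and N8 are gone. The one group that is changed sits on N8: the methoxycarbonyl member has a methoxycarbonyl group there, joined through its carbonyl carbon, and the methyl member has a methyl group. On both sides of each reaction that group stands directly on N8, one of the atoms of the new bonds.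

Only the level changes; the reaction energies stay electronic and in the gas phase; a reaction energy is, for both members, the difference between the separate, relaxed molecules of the two sides, left-hand side subtracted from right-hand side; a difference of 1.0 kcal/mol or less is too close to call; above that, the lower reaction energy is the more negative or less positive one; the four numbers rest on the structures optimised at B3LYP-D3(BJ)/def2-SVP.

The reaction energies at B3LYP-D3(BJ)/def2-SVP are -50.3 kcal/mol (the methoxycarbonyl member) and -36.9 kcal/mol (the methyl member); the difference comes to 13.4 kcal/mol, and the lower value belongs to the methoxycarbonyl member.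

The methoxycarbonyl member's reaction energy at B3LYP-D3(BJ)/def2-TZVP amounts to -40.4 kcal/mol, the methyl member's to -28.0 kcal/mol; the methoxycarbonyl member's reaction energy is the lower of the two, by 12.4 kcal/mol.

The methyl member's reaction energy less the methoxycarbonyl member's equals the energy of an exchange on paper, in which the methyl member's reaction runs forwards and the methoxycarbonyl member's backwards.

From B3LYP-D3(BJ)/def2-SVP to B3LYP-D3(BJ)/def2-TZVP, +9.9 kcal/mol is the shift of the methoxycarbonyl member's reaction energy and +8.9 kcal/mol that of the methyl member's; the difference between the two changes by 1.0 kcal/mol, from +13.4 kcal/mol to +12.4 kcal/mol.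

Within the class (300 counted pairs from 222 reactions), 0.6 kcal/mol is the median size of a difference's change, 10.1 kcal/mol that of a reaction energy's shift; in eight pairs out of ten the change is 1.4 kcal/mol or less; ranking is possible at B3LYP-D3(BJ)/def2-SVP for 235 pairs: at B3LYP-D3(BJ)/def2-TZVP the ranking comes out the same in 212, opposite in 1, too close to call in 22; the pairs counted for the class include this pair.

If a further pair from the class is to be judged, the difference at B3LYP-D3(BJ)/def2-SVP serves as the estimate at B3LYP-D3(BJ)/def2-TZVP, to within 1.4 kcal/mol eight times out of ten; the ranking is kept in 212 of 235 ranked pairs; one reaction energy alone shifts by 10.1 kcal/mol in the median, at least double the 0.6 kcal/mol of a difference; the accuracy of either level is not what these counts test.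

For this pair the rule is off by 1.0 kcal/mol, a miss within the 1.4 kcal/mol that covers eight pairs in ten; at B3LYP-D3(BJ)/def2-SVP as at B3LYP-D3(BJ)/def2-TZVP, the lower reaction energy belongs to the methoxycarbonyl member.

How often such an estimate holds was counted on some computed cases of the class; for further cases it may hold less often.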